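Start from the drawing: `[cH:4]1[cH:1][n:10][n:5][cH:11][n:3]1.CC(C)/[CH:9]=[CH:8]/C>>CC(C)[C@@H:9]1[C@H:11]2[N:5]=[N:10][C@H:1]([CH:4]=[N:3]2)[C@H:8]1C`. The ring carbons C1 and C11 each carry one hydrogen and no other group. C1 sits next to N10 and C4, and C11 sits next to N5 and N3. On the alkene, C8 bears a methyl group and C9 bears an isopropyl group, with one hydrogen on each carbon. C1-C8 and C11-C9 are the two bonds that form, so C8 and C9 end up as a two-carbon bridge across the old ring. C8-C9 drops to a single bond, while N10-N5 and C4-N3 each rise to a double bond. The step drawn here, read from left to right, is a Diels-Alder reaction of an azine with an alkene.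

How hard should this be? The ring would have to give up its ring stabilisation on the way to the saddle point. The forecaster reasoned that a plain dialkyl alkene would offer only a moderate orbital gap to the ring. It reasoned that the methyl and isopropyl groups would help a little by weak donation, and that they would also hinder the approach of C9 to C11. All this should push the barrier up. Trading two pi bonds for two sigma bonds should release energy. The forecaster argued that the lost ring stabilisation and a tight bicyclic product would take back part of that gain, so the adduct should lie only mildly below the separated molecules.

To put numbers on this, energies are given in electronic energy at ωB97M-V/def2-TZVP//B3LYP-D3(BJ)/def2-SVP in the gas phase and a barrier is counted from the separated molecules, unless something else is named. The calculation arrives at a 20.7 kcal/mol barrier above the separated molecules, in electronic energy at ωB97M-V/def2-TZVP//B3LYP-D3(BJ)/def2-SVP in the gas phase. The blind forecast of 27.0 kcal/mol for the barrier in electronic energy above the separated molecules at ωB97M-V/def2-TZVP//B3LYP-D3(BJ)/def2-SVP in the gas phase turned out 6.3 kcal/mol too high.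

Zero-point energy comes next, and the step then shows a 22.6 kcal/mol barrier above the separated molecules, in electronic energy with zero-point energy at ωB97M-V/def2-TZVP//B3LYP-D3(BJ)/def2-SVP in the gas phase. The enthalpy of activation is the heat that must be put in at constant pressure to bring the separated molecules to the saddle point. Here the step has a 21.6 kcal/mol barrier above the separated molecules, in enthalpy at ωB97M-V/def2-TZVP//B3LYP-D3(BJ)/def2-SVP in the gas phase. Going from electronic energy to enthalpy at B3LYP-D3(BJ)/def2-SVP in the gas phase moves the barrier, counted from the separated molecules, by 0.9 kcal/mol: the two values count as about the same.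

Free energy is the following entry, and the harmonic treatment gives a 36.7 kcal/mol barrier above the separated molecules, in free energy (harmonic, 1 atm) at ωB97M-V/def2-TZVP//B3LYP-D3(BJ)/def2-SVP in the gas phase. Going from electronic energy to free energy (harmonic, 1 atm) at B3LYP-D3(BJ)/def2-SVP in the gas phase raises the barrier, counted from the separated molecules, by 16.0 kcal/mol. Treating the low modes after Grimme gives a 36.9 kcal/mol barrier above the separated molecules, in free energy (low modes after Grimme, 1 atm) at ωB97M-V/def2-TZVP//B3LYP-D3(BJ)/def2-SVP in the gas phase. A change of standard state brings a 35.0 kcal/mol barrier above the separated molecules, in free energy (low modes after Grimme, 1 M) at ωB97M-V/def2-TZVP//B3LYP-D3(BJ)/def2-SVP in the gas phase. Its harmonic partner is a 34.8 kcal/mol barrier above the separated molecules, in free energy (harmonic, 1 M) at ωB97M-V/def2-TZVP//B3LYP-D3(BJ)/def2-SVP in the gas phase.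

Now the method. Level after level on the same structures (the saddle point and the minima on both sides, from B3LYP-D3(BJ)/def2-SVP), the barrier in electronic energy above the separated molecules in the gas phase reads 16.9 kcal/mol at B3LYP-D3(BJ)/def2-SVP, 20.1 kcal/mol at M06-2X/def2-TZVP, 16.8 kcal/mol at PBE0-D3(BJ)/def2-TZVP, 20.7 kcal/mol at ωB97X-D/6-311+G(d,p) and 20.7 kcal/mol at ωB97M-V/def2-TZVP. Taking them one at a time, with B3LYP-D3(BJ)/def2-SVP as the reference, M06-2X/def2-TZVP//B3LYP-D3(BJ)/def2-SVP gives a barrier, counted from the separated molecules, that is 3.2 kcal/mol higher, in electronic energy in the gas phase. Next, with B3LYP-D3(BJ)/def2-SVP as the reference, PBE0-D3(BJ)/def2-TZVP//B3LYP-D3(BJ)/def2-SVP moves the barrier, counted from the separated molecules, by no more than 0.1 kcal/mol, in electronic energy in the gas phase: the two values count as about the same. Finally, with B3LYP-D3(BJ)/def2-SVP as the reference, ωB97X-D/6-311+G(d,p)//B3LYP-D3(BJ)/def2-SVP gives a barrier, counted from the separated molecules, that is 3.8 kcal/mol higher, in electronic energy in the gas phase.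

Now where the step leads. The path ends with a reaction energy of -15.1 kcal/mol between the minima at the two ends of the path, in electronic energy at ωB97M-V/def2-TZVP//B3LYP-D3(BJ)/def2-SVP in the gas phase. The path also carries a reaction energy of -8.7 kcal/mol between the minima at the two ends of the path, in electronic energy at B3LYP-D3(BJ)/def2-SVP in the gas phase. The step has a reaction energy of -19.0 kcal/mol between the separate, relaxed molecules of the two sides, in electronic energy at ωB97M-V/def2-TZVP//B3LYP-D3(BJ)/def2-SVP in the gas phase. The blind forecast of -12.0 kcal/mol for the reaction energy in electronic energy between the separate, relaxed molecules of the two sides at ωB97M-V/def2-TZVP//B3LYP-D3(BJ)/def2-SVP in the gas phase turned out 7.0 kcal/mol too high.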